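In `C[C:8][O:9]C.C[SiH:5](C)C1CC1>>C[C@H:8]([O:9]C)[Si:5](C)(C)C1CC1`, the bonds to be made are C8-Si5 and C8-H5, and the bond to be broken is Si5-H5.

The step drawn here, read from left to right, is an insertion of a singlet carbene into the Si-H bond of a hydrosilane.

The carbene on the left has two groups on its reacting carbon, C8: a methyl group and a methoxy group, which is joined to C8 through its oxygen, O9. C8 bears no hydrogen on this side of the equation. The hydrosilane is the other molecule on the left. Its silicon, Si5, carries two methyl groups, a cyclopropyl group and the hydrogen H5.

On the right stands a single molecule, an ether with a silicon group on the carbon next to the oxygen. H5 passes from Si5 to C8. Si5 has four carbon partners in the product: the two methyl groups, the cyclopropyl group and C8. C8 carries four different groups there: its methyl group, the oxygen O9, the silicon Si5 and the former H5. This makes C8 a stereocentre, and the product is drawn with one configuration at that carbon. The left side of the equation has no stereocentre as drawn.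

Each reaction energy is taken between the separate, relaxed molecules of the two sides; the energies are electronic, in the gas phase; only the level of the energy changes: the geometries are those of B3LYP-D3(BJ)/def2-SVP.

The reaction energy of this step is -68.5 kcal/mol at B3LYP/def2-SVP, -75.7 kcal/mol at B3LYP-D3(BJ)/def2-SVP: a shift of -7.2 kcal/mol.

Among the 39 steps counted for this class, the median shift is -6.7 kcal/mol and eight of ten fall between -8.3 kcal/mol and -5.0 kcal/mol; this step is among those counted and lies inside that span.

On a further step of the class, take 6.7 kcal/mol off its reaction energy at B3LYP/def2-SVP to estimate the one at B3LYP-D3(BJ)/def2-SVP, give or take 1.7 kcal/mol (how far the span above reaches from its median); such a margin covers the move from one level to the other and says nothing of the error left at the second.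

Applied to this step, the rule turns -68.5 kcal/mol into -75.2 kcal/mol (less 6.7 kcal/mol), against -75.7 kcal/mol at B3LYP-D3(BJ)/def2-SVP; 0.5 kcal/mol apart, inside the margin.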